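Read as drawn, `C[C@H:1]1[C:7](=[O:6])[CH2:2][CH:4]=[C:9]1c1ccc(Br)cc1>>C/[CH:1]=[C:9](/c1ccc(Br)cc1)[CH:4]=[CH2:2].[C-:7]#[O+:6]` has a methyl group and one hydrogen on C1 and a para-bromophenyl group on C9, the ring carbon bonded to C1. The step drawn here, read from left to right, is a cheletropic loss of carbon monoxide from a cyclic ketone to a diene.

The ring of the reactant holds five carbons, in the sequence C1, C7, C2, C4, C9, and C9 closes back onto C1. C7 is the carbonyl carbon and bears O6. Its two ring neighbours are C1, the stereocentre, and C2, a methylene group. C4 carries one hydrogen and is joined to C9 by the ring's double bond, while C9 carries no hydrogen. The bromine sits para to the point where the aryl ring is attached to C9 and takes part in no bond that changes.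

Two bonds break, C1-C7 and C2-C7, and these are the two bonds that hold C7 in the ring. C7 and O6 depart as carbon monoxide. C7-O6, drawn double in the ketone, is drawn triple in that product, with a formal negative charge on C7 and a formal positive charge on O6. No pair of atoms acquires a bond that it lacked in the reactant. C1-C9 rises to a double bond, C4-C2 rises to a double bond, and C9-C4 drops to a single bond.

What is new in the diene is an open chain of four carbons, C1, C9, C4, C2, ending in a methylene group at C2. C1 is no longer a stereocentre, and as drawn its methyl group lies on the same side of the C1-C9 double bond as C4.

On geometries from B3LYP-D3(BJ)/def2-SVP throughout: electronic energies in the gas phase, with barriers from the reactant at its lowest located minimum. Between M06-2X/def2-TZVP and ωB97M-V/def2-TZVP this step's barrier moves by +2.2 kcal/mol: from 57.3 kcal/mol to 59.5 kcal/mol. Eight of ten of the 378 steps of its class computed alike show a move between +2.0 kcal/mol and +2.7 kcal/mol, with a median of +2.4 kcal/mol: this step lies inside that span. The barrier at M06-2X/def2-TZVP with the class's median added came within 0.4 kcal/mol of the barrier at ωB97M-V/def2-TZVP in eight of ten or more of these steps: allow for as much on a next step of the class. On this step itself 57.3 kcal/mol with the median added gives 59.7 kcal/mol, 0.2 kcal/mol from the 59.5 kcal/mol at ωB97M-V/def2-TZVP: within that allowance.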